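Which bonds have to be made and broken in `COc1cccc([C@:9]2(C)[CH2:8][C:5](=O)[O:1]2)c1>>COc1cccc([C:9](C)=[O:1])c1.O=[C:5]=[CH2:8]`?

Start with C8-C9 and O1-C5: these are the two bonds that break. As drawn, from left to right, this step is a [2+2] cycloreversion of a beta-lactone to a ketene and a carbonyl compound.

Take the left side now. It holds one molecule, whose four-membered ring is built from O1, C5, C8 and C9. C5 is the carbonyl carbon of the lactone: it carries an oxygen outside the ring by a double bond, and it is joined to the ring oxygen O1 and to C8. C8 is a methylene group. C9 is a stereocentre, and besides O1 and C8 it bears a methyl group and a phenyl ring with a methoxy group in the meta position.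

The right side holds two molecules. One is a ketone, in which C9 bears the methyl group, the methoxyphenyl ring and O1; C9 is a stereocentre there no longer. The other is ketene, whose carbons are C8 and C5, with the oxygen on C5.

No two atoms that stand apart on the left are bonded on the right. C9-O1 rises to a double bond, and C8-C5 rises to a double bond.

The comparison is of electronic energies in the gas phase; by reaction energy is meant the difference between the separate, relaxed molecules of the two sides; one set of geometries, optimised at B3LYP-D3(BJ)/def2-SVP, serves both levels. From B3LYP/def2-SVP to B3LYP-D3(BJ)/def2-SVP this step's reaction energy goes from 20.0 kcal/mol to 25.3 kcal/mol; that is a shift of +5.3 kcal/mol. In this class, with 167 steps counted, the median shift is +5.4 kcal/mol, with eight of ten between +3.8 kcal/mol and +6.6 kcal/mol; this step, one of those counted, lies inside that span. Given a further step of the class, add 5.4 kcal/mol to its reaction energy at B3LYP/def2-SVP to estimate the one at B3LYP-D3(BJ)/def2-SVP, with a margin of 1.6 kcal/mol (how far the span above reaches from its median); the margin is on the shift between the two levels alone, not on how accurate either level is. On this step: 20.0 kcal/mol plus 5.4 kcal/mol gives 25.4 kcal/mol; the calculation at B3LYP-D3(BJ)/def2-SVP has 25.3 kcal/mol, a gap of 0.1 kcal/mol, inside the margin.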